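`[CH:5]#[N+:7][S-:3].CC(C)[C:4]1=[CH:8]CCC1>>CC(C)[C@@:4]12CCC[C@@H:8]1[CH:5]=[N:7][S:3]2`

`[CH:5]#[N+:7][S-:3].c1coc([C:4]2=[CH:8]CCC2)n1>>c1coc([C@:4]23CCC[C@H:8]2[CH:5]=[N:7][S:3]3)n1`

Each of the two reactions drawn here, read from left to right, is a 1,3-dipolar cycloaddition of a nitrile sulfide to an alkene.

The single change between the two structures is the group on C4 of the alkene: the isopropyl member carries an isopropyl group there, the oxazol-2-yl member an oxazol-2-yl group. This group is bonded directly to C4, an atom that gains a bond in the reaction. In the oxazol-2-yl member the link to C4 runs through the ring carbon that stands between the oxygen and the nitrogen of the oxazole. The rest of the drawing is common to both members. One reactant is the parent nitrile sulfide, a chain of C5, N7 and S3 with a hydrogen on C5, a triple bond C5-N7, a positive formal charge on N7 and a negative one on S3. The other reactant is a cyclopentene whose double bond C8-C4 joins the substituted carbon C4 to C8, which bears a hydrogen; three methylene groups complete the ring. Two bonds form: C5-C8 and S3-C4. No bond breaks. C8-C4 drops to a single bond, and C5-N7 is drawn double in the product. The new ring runs through S3, N7, C5, C8 and C4, and the product carries no formal charges. Each product is a bicycle of two five-membered rings that share one bond, with the group of its member on a carbon of that shared bond.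

One set of geometries, from the gas phase, serves both media; the two barriers have one kind of zero: the separated molecules; which barrier is the lower is said only for gaps over 1.0 kcal/mol; the numbers compared are electronic energies at B3LYP-D3(BJ)/def2-SVP. For the isopropyl member the barrier in the gas phase is 3.8 kcal/mol, for the oxazol-2-yl member it is 2.3 kcal/mol, a gap of 1.5 kcal/mol with the oxazol-2-yl member as the lower. The barriers in a conductor-like polarizable continuum model of acetonitrile are 5.6 kcal/mol for the isopropyl member and 4.0 kcal/mol for the oxazol-2-yl member: the oxazol-2-yl member has the lower one, by 1.6 kcal/mol. Going from the gas phase to the conductor-like model of acetonitrile, the barrier of the isopropyl member moves by +1.8 kcal/mol, that of the oxazol-2-yl member by +1.7 kcal/mol; with its sign, as the oxazol-2-yl member's barrier less the isopropyl member's, the gap reads -1.5 kcal/mol and then -1.6 kcal/mol: a move of 0.1 kcal/mol. For the 522 pairs counted in this class, which 364 reactions make up, a barrier's move has a median size of 2.9 kcal/mol, a gap's move one of 0.6 kcal/mol, and eight of ten gaps move by no more than 1.2 kcal/mol; of the 284 pairs whose gap is called in the gas phase, the order is kept in the conductor-like model of acetonitrile by 235, turned round by 1 and too close to call for 48; this pair is among those counted. As for a further pair of this class, carry the gap over from the gas phase to the conductor-like model of acetonitrile unchanged and allow 1.2 kcal/mol, which covers eight cases of ten; the barriers themselves move at least twice as far: 2.9 kcal/mol in the median against 0.6 kcal/mol; what is counted is how the change of medium carries through a pair, not the error of the continuum model. This pair's own move of the gap, 0.1 kcal/mol, lies within the 1.2 kcal/mol of eight in ten; the order of the two holds, with the oxazol-2-yl member the lower in the gas phase as in the conductor-like model of acetonitrile.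

How often such an estimate holds was counted on some computed cases of the class; for further cases it may hold less often.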